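`CS[C:1](=[S:8])[O:9][C@@:3](C)(C(C)C)[CH3:6]`

Let us start at the board with what is drawn. C3 carries a methyl group, an isopropyl group, the oxygen O9 and the methyl carbon C6, and H6 sits on C6. O9 links C3 to C1, and C1 carries the thiocarbonyl sulfur S8 and a methylthio group. We write the step out: `CS[C:1](=[S:8])[O:9][C@@:3](C)(C(C)C)[CH3:6]>>CS[C:1]([SH:8])=[O:9].CC(C)[C:3](C)=[CH2:6]`.

As drawn, from left to right, this step is a Chugaev elimination.

Reading across the arrow, H6-S8 forms, H6-C6 breaks and C3-O9 breaks. C6-C3 rises to a double bond, O9-C1 rises to a double bond and C1-S8 drops to a single bond. At the transition state the reacting atoms S8, C1, O9, C3, C6 and H6 form a ring of six atoms.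

From the structures one would expect a cyclic transfer with no charge separation and no intermediate. The forecaster reasoned that the ester link would hold the atoms in place and make the ring easy to reach. The forecaster argued that the alkyl groups on C3 would stabilise the positive character building there and bring the barrier down. The forecaster judged that the unactivated methyl hydrogen would cost only a minor penalty. The forecaster thought that the change from thiocarbonyl to carbonyl would be strongly favourable and that it would tip the step slightly downhill.

What do we mean by the barrier? We need a convention first. Unless something else is named, an energy here is an electronic energy at ωB97M-V/def2-TZVP on geometries from B3LYP-D3(BJ)/def2-SVP in the gas phase, and a barrier is counted from the reactant at its lowest located minimum.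

For this saddle point the calculation arrives at a barrier in electronic energy above the reactant at its lowest located minimum at ωB97M-V/def2-TZVP//B3LYP-D3(BJ)/def2-SVP in the gas phase that comes to 33.5 kcal/mol. The blind forecast of 31.0 kcal/mol for the barrier in electronic energy above the reactant at its lowest located minimum at ωB97M-V/def2-TZVP//B3LYP-D3(BJ)/def2-SVP in the gas phase came out 2.5 kcal/mol too low.

Now we walk through the kinds of energy on the board. We begin with a barrier in electronic energy with zero-point energy above the reactant at its lowest located minimum at ωB97M-V/def2-TZVP//B3LYP-D3(BJ)/def2-SVP in the gas phase that comes to 29.6 kcal/mol. Enthalpy brings us to a barrier in enthalpy above the reactant at its lowest located minimum at ωB97M-V/def2-TZVP//B3LYP-D3(BJ)/def2-SVP in the gas phase that comes to 29.7 kcal/mol. Free energy then appears as a barrier in free energy (harmonic, 1 atm) above the reactant at its lowest located minimum at ωB97M-V/def2-TZVP//B3LYP-D3(BJ)/def2-SVP in the gas phase that comes to 29.3 kcal/mol.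

The treatment of low modes after Grimme places each vibration's entropy between that of a harmonic oscillator and that of a free rotor, nearer the rotor the softer the vibration, while zero-point energy and enthalpy stay harmonic. With that treatment we write a barrier in free energy (low modes after Grimme, 1 atm) above the reactant at its lowest located minimum at ωB97M-V/def2-TZVP//B3LYP-D3(BJ)/def2-SVP in the gas phase that comes to 29.4 kcal/mol.

The standard state comes next. The harmonic treatment gives a barrier in free energy (harmonic, 1 M) above the reactant at its lowest located minimum at ωB97M-V/def2-TZVP//B3LYP-D3(BJ)/def2-SVP in the gas phase that comes to 29.3 kcal/mol. The low-mode treatment gives a barrier in free energy (low modes after Grimme, 1 M) above the reactant at its lowest located minimum at ωB97M-V/def2-TZVP//B3LYP-D3(BJ)/def2-SVP in the gas phase that comes to 29.4 kcal/mol.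

Where does the count start? The minimum at the reactant end of the path is a starting point of its own, and from it we have a barrier in electronic energy above the minimum at the reactant end of the path at ωB97M-V/def2-TZVP//B3LYP-D3(BJ)/def2-SVP in the gas phase that comes to 29.9 kcal/mol.

Where does the step lead? The path ends at a reaction energy in electronic energy between the minima at the two ends of the path at B3LYP-D3(BJ)/def2-SVP in the gas phase that comes to 5.1 kcal/mol. We also write a reaction energy in electronic energy between the minima at the two ends of the path at ωB97M-V/def2-TZVP//B3LYP-D3(BJ)/def2-SVP in the gas phase that comes to 6.3 kcal/mol. We finish with a reaction energy in electronic energy between the separate, relaxed molecules of the two sides at ωB97M-V/def2-TZVP//B3LYP-D3(BJ)/def2-SVP in the gas phase that comes to 12.9 kcal/mol. The blind forecast of -4.0 kcal/mol for the reaction energy in electronic energy between the separate, relaxed molecules of the two sides at ωB97M-V/def2-TZVP//B3LYP-D3(BJ)/def2-SVP in the gas phase came out 16.9 kcal/mol too low.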